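`Clc1ccc(-c2ccc[n:6][c:4]2[N:1]=[N+:7]=[N-:8])cc1`

The azide group sits on C4 of a pyridine ring, and C4 is bonded directly to the ring nitrogen N6. On its other side, C4 neighbours the ring carbon that bears the chlorophenyl group. The reaction as drawn is `Clc1ccc(-c2ccc[n:6][c:4]2[N:1]=[N+:7]=[N-:8])cc1>>Clc1ccc(-c2ccc[n:6]3[n:8][n:7][n:1][c:4]23)cc1`. The step drawn here, read from left to right, is an azide-tetrazole ring closure. The one new bond is N6-N8, and no bond is drawn as breaking. The product carries a five-membered ring fused to the pyridine ring.

From these structures, the azide would be expected to bend until the lone pair on N6 reaches N8. The forecaster reasoned that N6 would be a modest nucleophile. It reasoned that the azide on C4 would reduce the electron density that N6 could donate, so the closure should not come for free. The forecaster expected some help from the reacting atoms being held close together. The forecaster judged that the chlorophenyl group would stay clear of the approach to N6. It expected that group to raise the barrier slightly through mild withdrawal of electron density. The forecaster expected the fused bicyclic form to end below the open azide in energy. It reasoned that the new sigma bond would outweigh what the azide gave up, and it expected the aryl group to trim this gain a little.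

Numbers now take over from these expectations. Unless something else is named, an energy here is an electronic energy at ωB97M-V/def2-TZVP on geometries from B3LYP-D3(BJ)/def2-SVP in the gas phase, and a barrier is counted from the reactant at its lowest located minimum. For the closure, the calculation yields a 19.6 kcal/mol barrier in electronic energy above the reactant at its lowest located minimum at ωB97M-V/def2-TZVP//B3LYP-D3(BJ)/def2-SVP in the gas phase. The blind forecast of 22.0 kcal/mol for the barrier in electronic energy above the reactant at its lowest located minimum at ωB97M-V/def2-TZVP//B3LYP-D3(BJ)/def2-SVP in the gas phase lies 2.4 kcal/mol over the calculated value.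

Zero-point energy is the vibrational energy that a molecule retains even at absolute zero. With this term included, the saddle point stands at a 19.1 kcal/mol barrier in electronic energy with zero-point energy above the reactant at its lowest located minimum at ωB97M-V/def2-TZVP//B3LYP-D3(BJ)/def2-SVP in the gas phase. Enthalpy is the next kind of energy, and it gives an 18.5 kcal/mol barrier in enthalpy above the reactant at its lowest located minimum at ωB97M-V/def2-TZVP//B3LYP-D3(BJ)/def2-SVP in the gas phase. The harmonic treatment of free energy arrives at a 20.0 kcal/mol barrier in free energy (harmonic, 1 atm) above the reactant at its lowest located minimum at ωB97M-V/def2-TZVP//B3LYP-D3(BJ)/def2-SVP in the gas phase. Handling the low modes after Grimme yields a 19.8 kcal/mol barrier in free energy (low modes after Grimme, 1 atm) above the reactant at its lowest located minimum at ωB97M-V/def2-TZVP//B3LYP-D3(BJ)/def2-SVP in the gas phase. Changing the standard state gives a 20.0 kcal/mol barrier in free energy (harmonic, 1 M) above the reactant at its lowest located minimum at ωB97M-V/def2-TZVP//B3LYP-D3(BJ)/def2-SVP in the gas phase and a 19.8 kcal/mol barrier in free energy (low modes after Grimme, 1 M) above the reactant at its lowest located minimum at ωB97M-V/def2-TZVP//B3LYP-D3(BJ)/def2-SVP in the gas phase.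

The starting point of the count is a further choice, and the other one here gives a 19.6 kcal/mol barrier in electronic energy above the minimum at the reactant end of the path at ωB97M-V/def2-TZVP//B3LYP-D3(BJ)/def2-SVP in the gas phase.

The step leads to a reaction energy of -5.9 kcal/mol in electronic energy between the separate, relaxed molecules of the two sides at ωB97M-V/def2-TZVP//B3LYP-D3(BJ)/def2-SVP in the gas phase. The blind forecast of -6.0 kcal/mol for the reaction energy in electronic energy between the separate, relaxed molecules of the two sides at ωB97M-V/def2-TZVP//B3LYP-D3(BJ)/def2-SVP in the gas phase lies 0.1 kcal/mol under the calculated value and counts as a hit. The path has a reaction energy of -6.0 kcal/mol in electronic energy between the minima at the two ends of the path at ωB97M-V/def2-TZVP//B3LYP-D3(BJ)/def2-SVP in the gas phase. The same path shows a reaction energy of -1.4 kcal/mol in electronic energy between the minima at the two ends of the path at B3LYP-D3(BJ)/def2-SVP in the gas phase.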